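Notes to self, starting from the drawing: `COC[CH2:7][OH:6].CC(C)/[CH:5]=[N:1]/C>>COC[CH:7]=[O:6].CC(C)[CH2:5][NH:1]C`. On the left, C7 carries O6, H7, one further hydrogen and a methoxymethyl group, and O6 carries H6. On the partner, C5 is doubly bonded to N1 and carries an isopropyl group and one hydrogen, while N1 carries a methyl group. The step drawn here, read from left to right, is an uncatalysed transfer of two hydrogens from an alcohol to an imine. Two bonds form, H7-C5 and H6-N1, and two break, H7-C7 and O6-H6. C7-O6 rises to a double bond and C5-N1 drops to a single bond.

Now for what one would expect from these structures. The forecaster reasoned that no metal or acid was there to polarise the imine. It judged that neither partner was strongly polarised, so the barrier should be high. The forecaster expected O6-H6 to loosen first because the hydroxyl hydrogen looked mobile and N1 looked like a good acceptor. The forecaster reasoned that negative character on O6 would then push H7 off C7 toward C5. The forecaster judged that the hydride shift carried most of the bonding reorganisation, so the transition state should sit near the middle of the overall progress. The path should therefore run in two stages through one saddle point, with proton motion first and hydride motion second.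

Conventions for everything below: unless the sentence names something else, read every energy as electronic energy at B3LYP-D3(BJ)/def2-SVP in the gas phase and every barrier as measured from the complex of the two partners. Also, the charges are IAO charges and the bond orders are of Wiberg's kind, in the IAO basis.

Keep an eye on H6 and H7 on the climb: 26% into the stretch of the path in which the bonds change, the electronic energy at B3LYP-D3(BJ)/def2-SVP in the gas phase stands at 18.6 kcal/mol above the complex of the two partners; H7-C5 is 1.76 Å long (bond order 0.10), H6-N1 is 1.47 Å long (0.23), H7-C7 is 1.12 Å long (0.84), O6-H6 is 1.02 Å long (0.65).

Where does the transition state lie? The transition state is reached at 48% of the stretch of the path in which the bonds change. The blind forecast that the transition state would be central holds: at the transition state the four forming and breaking bonds stand, on average, at 52% of their change in bond order; under 40% counts as early and over 60% as late, so it is central; the per cent of the stretch measures something else, the place on the way. Now the two breaking bonds, O6-H6 and H7-C7. At the transition state, H7-C7 is less advanced than O6-H6. The forming pair, H6-N1 and H7-C5, comes next: at the transition state, H6-N1 is further along than H7-C5.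

How high is the climb? The calculation puts it at a barrier of 36.5 kcal/mol at ωB97M-V/def2-TZVP//B3LYP-D3(BJ)/def2-SVP in the gas phase, in electronic energy, above the complex of the two partners. The path's own barrier is a barrier of 29.5 kcal/mol at B3LYP-D3(BJ)/def2-SVP in the gas phase, in electronic energy, above the complex of the two partners. The blind forecast of 38.0 kcal/mol for the barrier in electronic energy above the complex of the two partners at B3LYP-D3(BJ)/def2-SVP in the gas phase was 8.5 kcal/mol too high.

Do the four bonds change together or one after the other? The blind forecast that O6-H6 would change before H7-C7 along the path has the numbers leaning in its favour: they put O6-H6 ahead, though not by enough on every measure for a firm call. And the shape of the whole path: the forecast that the path would run in two stages does not hold: the path runs in one stage.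

Now read H7-C5 and H6-N1 once more, with H7-C7 and O6-H6 beside them: 51% into the stretch of the path in which the bonds change, the electronic energy at B3LYP-D3(BJ)/def2-SVP in the gas phase stands at 29.4 kcal/mol above the complex of the two partners; H7-C5 is 1.51 Å long (bond order 0.36), H6-N1 is 1.10 Å long (0.66), H7-C7 is 1.30 Å long (0.55), O6-H6 is 1.44 Å long (0.23).

At 51% of that stretch the path is not yet at its end: the energy there lies 27.6 kcal/mol above the minimum at the product end of the path. The step has a reaction energy of 1.8 kcal/mol at B3LYP-D3(BJ)/def2-SVP in the gas phase, in electronic energy, between the minima at the two ends of the path.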